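`CC[C:9](=[O:3])/[C:2](c1ccoc1)=[C:4](/C)[O:6][C:8](C)=O>>CC/[C:9]([O:3][C:8](C)=O)=[C:2](\c1ccoc1)[C:4](C)=[O:6]`

`CC[C:9](=[O:3])/[C:2](C(F)(F)F)=[C:4](/C)[O:6][C:8](C)=O>>CC/[C:9]([O:3][C:8](C)=O)=[C:2](\C(F)(F)F)[C:4](C)=[O:6]`

Each of the two reactions drawn here, read from left to right, is a 1,5-shift of an acyl group between the two oxygens of an enol ester of a 1,3-dicarbonyl compound.

One group is changed between the two structures: C2 bears a 3-furyl ring in the 3-furyl member and a trifluoromethyl group in the trifluoromethyl member. The 3-furyl ring is a five-membered ring with one oxygen, joined to C2 through a ring carbon; the trifluoromethyl group is one carbon with three fluorines. Every other atom is common to both molecules.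

Each reactant is built on the carbon-carbon double bond C2-C4. C4 carries a methyl group and the oxygen O6, and O6 carries the acetyl group, whose carbonyl carbon is C8. C2 carries, beside the varied group, the ketone carbon C9, with its oxygen O3 and an ethyl group.

In both reactions the new bond O3-C8 forms and the bond O6-C8 breaks, so the acetyl group passes from one oxygen to the other. The chain between those oxygens is redrawn: O3-C9 drops to a single bond, C9-C2 rises to a double bond, C2-C4 drops to a single bond, and C4-O6 rises to a double bond.

The varied group sits on C2, the middle atom of the chain O3, C9, C2, C4, O6. C2 is two bonds from each of the two oxygens, and its bond to the varied group is a single bond on both sides of the reaction.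

Each product is again an enol ester: the acetyl group stands on O3, C9 carries that oxygen and the ethyl group, and C4, with O6 and its methyl group, is a methyl ketone on C2.

The barriers are given at B3LYP-D3(BJ)/def2-SVP, in the gas phase, all of them; two barriers that lie 1.0 kcal/mol or less apart count as too close to call; the two barriers have the same kind of zero: the reactant at its lowest located minimum; both kinds of energy are computed on one set of geometries, optimised at B3LYP-D3(BJ)/def2-SVP, with the harmonic frequencies from there; 298.15 K and 1 atm, ideal gas, are the conditions of the free energies.

In electronic energy, the 3-furyl member has a barrier of 12.2 kcal/mol and the trifluoromethyl member one of 10.1 kcal/mol; between the two lies a gap of 2.1 kcal/mol, the trifluoromethyl member being the lower.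

In free energy one finds a barrier of 13.2 kcal/mol for the 3-furyl member and of 11.6 kcal/mol for the trifluoromethyl member; between the two lies a gap of 1.6 kcal/mol, the trifluoromethyl member being the lower.

Going from electronic energy to free energy, the barrier of the 3-furyl member moves by +1.0 kcal/mol, that of the trifluoromethyl member by +1.5 kcal/mol; the gap between the two, counted as the trifluoromethyl member's barrier less the 3-furyl member's, changes from -2.1 kcal/mol to -1.6 kcal/mol, by 0.5 kcal/mol.

Across 311 counted pairs of 235 reactions in this class, barriers move by 0.6 kcal/mol in the median, gaps by 0.4 kcal/mol, each taken without its sign; in eight of ten pairs the gap moves by 0.7 kcal/mol at most; counted over the 175 pairs whose gap is called in electronic energy: the same order in free energy in 148, the other order in none, too close to call in 27; the count takes in this pair too.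

When a further pair of the class is taken up, the gap in electronic energy stands for the gap in free energy, give or take 0.7 kcal/mol in eight cases of ten; a barrier by itself moves by 0.6 kcal/mol in the median, more than a gap (0.4 kcal/mol) but less than twice as far; these numbers are on the change of the kind of energy alone, not on how true the harmonic treatment is.

This pair's own move of the gap, 0.5 kcal/mol, lies within the 0.7 kcal/mol that covers eight cases of ten; the order of the two holds, with the trifluoromethyl member the lower in electronic energy as in free energy.

How often such an estimate holds was counted on some computed cases of the class; for further cases it may hold less often.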